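`CC[N:6]=[N+:9]=[N-:8].Fc1cccc([C:7]#[CH:3])c1>>CC[n:6]1[n:9][n:8][c:7](-c2cccc(F)c2)[cH:3]1`

`CC[N:6]=[N+:9]=[N-:8].c1coc([C:7]#[CH:3])n1>>CC[n:6]1[n:9][n:8][c:7](-c2ncco2)[cH:3]1`

Read from left to right, both reactions drawn here are of one class: each is a 1,3-dipolar cycloaddition of an azide to an alkyne.

Single change between the two drawings: the group on C7, a 3-fluorophenyl ring in the 3-fluorophenyl member and an oxazol-2-yl ring in the oxazol-2-yl member. The rest is shared. The azide is ethyl azide in both: N6 carries the ethyl group, N9 is the middle nitrogen with the formal plus charge, N8 the end nitrogen with the formal minus charge. The alkyne is terminal: C3 carries the hydrogen, C7 carries the group, and C3-C7 is the triple bond. Two bonds form in both reactions, N6-C3 and N8-C7. Nothing is drawn as breaking; C3-C7, N6-N9 and N9-N8 stay as bonds and end up inside the new ring. Worth keeping straight: the varied group hangs directly on C7, an atom of the forming bond N8-C7. In the 3-fluorophenyl member the fluorine stands further off, on the ring carbon meta to the one attached to C7. In the oxazol-2-yl member the attachment runs through the ring carbon between oxygen and nitrogen. Each product is a five-membered triazole ring, N6, N9, N8, C7, C3 in that order, with the ethyl group on N6, a hydrogen on C3 and the member's group on C7.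

The geometries come from B3LYP-D3(BJ)/def2-SVP for both kinds of energy, the harmonic frequencies from the same level; two barriers that lie 1.0 kcal/mol or less apart count as too close to call; for either member a barrier is the height above the separated molecules; the barriers are given at B3LYP-D3(BJ)/def2-SVP, in the gas phase, all of them; a free energy here means 298.15 K and an ideal gas at 1 atm for every molecule; from two separated molecules a barrier in free energy also counts the free motion that is lost when the two move as one at the saddle point, which the electronic energy leaves out.

In electronic energy the calculation gives 14.5 kcal/mol for the 3-fluorophenyl member and 13.2 kcal/mol for the oxazol-2-yl member, a gap of 1.3 kcal/mol with the oxazol-2-yl member as the lower.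

The barriers in free energy are 26.9 kcal/mol for the 3-fluorophenyl member and 25.0 kcal/mol for the oxazol-2-yl member: the oxazol-2-yl member has the lower barrier, by 1.9 kcal/mol.

Between electronic energy and free energy the two barriers move by +12.4 kcal/mol (the 3-fluorophenyl member) and +11.8 kcal/mol (the oxazol-2-yl member); taken as the oxazol-2-yl member's barrier less the 3-fluorophenyl member's, the gap is -1.3 kcal/mol in electronic energy and -1.9 kcal/mol in free energy, a move of 0.6 kcal/mol.

Over 420 counted pairs, made of 327 reactions of this class, the sizes of the moves have these medians: 12.5 kcal/mol for a barrier, 0.5 kcal/mol for a gap; for eight of ten gaps the move is 1.0 kcal/mol or less; where the gap is called in electronic energy, in 226 pairs, the order holds in free energy in 165, turns in 3 and is too close to call in 58; this pair is among those counted.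

Should a further pair of this class come up, take the gap in electronic energy as the estimate of the gap in free energy, usually to within 1.0 kcal/mol; a single barrier is another matter: its median move, 12.5 kcal/mol, is at least twice the gap's, 0.5 kcal/mol; these numbers leave aside how near the harmonic treatment comes to the truth.

Worked on this pair: a move of 0.6 kcal/mol, within the allowance of 1.0 kcal/mol; the oxazol-2-yl member has the lower barrier in electronic energy and in free energy alike: the order holds.

How often such an estimate holds was counted on some computed cases of the class; for further cases it may hold less often.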